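The two paths discussed here share their starting molecules and the kind of ring they build. `[CH:5]#[N+:4][NH-:9]` is a chain of three heavy atoms: C5 carries one hydrogen and is drawn with a triple bond to N4, N4 bears the formal positive charge, and N9, joined to N4 by a single bond, carries one hydrogen and the formal negative charge. `C[C:8](C1CCC1)=[CH2:7]` has a double bond between the methylene end C7 and C8, and C8 bears a methyl group and a cyclobutyl ring. Whichever way the two molecules meet, each end of the chain, C5 and N9, takes one of the two doubly bonded carbons, and a ring of five atoms results: C5, N4, N9, C7 and C8. In both products C7-C8 drops to a single bond and C5-N4 is drawn double. Both products are neutral, and C5 and N9 keep their hydrogens.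

What differs is the pairing. On the substituted carbon at nitrogen path, `[CH:5]#[N+:4][NH-:9].C[C:8](C1CCC1)=[CH2:7]>>C[C@:8]1(C2CCC2)[NH:9][N:4]=[CH:5][CH2:7]1`, C5-C7 forms and N9-C8 forms. This gives `C[C@@:8]1(C2CCC2)[CH2:7][CH:5]=[N:4][NH:9]1`, where C8, with its methyl group and cyclobutyl ring, is bonded directly to N9, and the methylene carbon C7 lies between C8 and C5. On the substituted carbon at carbon path, `[CH:5]#[N+:4][NH-:9].C[C:8](C1CCC1)=[CH2:7]>>C[C@@:8]1(C2CCC2)[CH:5]=[N:4][NH:9][CH2:7]1`, C5-C8 forms and N9-C7 forms. This gives `C[C@@:8]1(C2CCC2)[CH:5]=[N:4][NH:9][CH2:7]1`, where C8 is bonded directly to C5, and C7 lies between C8 and N9. The four atoms are the same and the partners are swapped.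

Three questions are open. How far have the new bonds come at each saddle point? Which pairing has the lower barrier? And does the lower reaction energy belong to the same pairing?

Each path has a transition state in which the reacting atoms form a ring of five atoms. How far apart are the atoms of the new bonds there? Taking the pairing that joins N9 to C8, the optimised structure has C5-C7 at 2.27 Å and N9-C8 at 2.53 Å at the transition state of the substituted carbon at nitrogen path. A second measure is the bond order. Bond orders are Wiberg bond orders in the IAO basis, at B3LYP-D3(BJ)/def2-SVP. Here, C5-C7 has made 27% of its change in bond order at the transition state of the substituted carbon at nitrogen path, and N9-C8 has made 18% of its change in bond order.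

Turning to the pairing that joins N9 to C7, the optimised structure has C5-C8 at 2.30 Å and N9-C7 at 2.41 Å at the transition state of the substituted carbon at carbon path. Measured the same way, C5-C8 has made 26% of its change in bond order, and N9-C7 has made 24% of its change in bond order.

How high does each barrier come? The setting, unless another is named: electronic energy, ωB97M-V/def2-TZVP//B3LYP-D3(BJ)/def2-SVP, the gas phase, with a barrier measured from the separated molecules. In the calculation, going from the substituted carbon at carbon path to the substituted carbon at nitrogen path lowers the barrier in electronic energy above the separated molecules at ωB97M-V/def2-TZVP//B3LYP-D3(BJ)/def2-SVP in the gas phase by 2.1 kcal/mol, from 11.1 kcal/mol to 9.0 kcal/mol. On these barriers, the substituted carbon at nitrogen path is favoured over the substituted carbon at carbon path, of the paths computed.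

Where on its path does each saddle point lie? For the two structures described above, the transition state is early in both paths.

How do the two ring products compare in energy with the starting molecules? In the calculation, the reaction energy in electronic energy between the separate, relaxed molecules of the two sides at ωB97M-V/def2-TZVP//B3LYP-D3(BJ)/def2-SVP in the gas phase on the substituted carbon at carbon path, -66.2 kcal/mol, is higher than that on the substituted carbon at nitrogen path, -69.5 kcal/mol.

A second pair of barrier values belongs to these two saddle points, and the barrier in electronic energy above the separated molecules at B3LYP-D3(BJ)/def2-SVP in the gas phase on the substituted carbon at nitrogen path, 5.0 kcal/mol, is lower than that on the substituted carbon at carbon path, 7.6 kcal/mol.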